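A: Here is the step: `[Rh+2:2]<-1<-2<-3<-4(<-[cH]5[cH]1[cH-]4[cH]2[cH]53)(<-[n:3]1nc(Oc2ccc(F)cc2)ccc1-c1cccc(C)[cH:4]1)[O:1]C(C)=[O:5]>>[Rh+2:2]<-1<-2<-3<-45(<-[O:1]=C(C)[OH:5])(<-[cH]6[cH]1[cH]4[cH]2[cH-]63)<-[n:3]1nc(ccc1-c1[c:4]5c(ccc1)C)Oc1ccc(cc1)F`. Start at the far end, with a fluorine para on a phenoxy ring, whose oxygen joins a pyridazine ring.

B: A neural network potential named OrbMol v2 provided the energies and coordinates. Walking on, the pyridazine carries an aryl ring on the carbon beside N3, and N3 reaches the metal. On that aryl ring, C4 bears H4, and the neighbouring carbon on its far side bears a methyl group.

A: That brings us to Rh2. In the starting complex Rh2 holds cyclopentadienyl and acetate. The acetate reaches the metal through O1, and O5 sits at its outer end.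

B: As drawn, Rh2-C4 and H4-O5 form, and C4-H4 breaks. The step is a metalation of an aromatic carbon by rhodium, with the proton passed to a bound carboxylate. The end drawing holds a new ring through Rh2, N3 and C4, with acetic acid on the metal through O1.

A: The drawing leaves some things open. What is C4 doing before the step?

B: At the start C4 touches Rh2, though the drawing shows no bond. Rh2-C4 comes to 2.20 Å at the transition state, against 2.48 Å before the step and 2.04 Å after the step.

A: And how far along is the hydrogen at the saddle point?

B: C4-H4 passes from 1.09 Å before the step to 1.27 Å in the transition structure. At the saddle point H4-O5 is 1.41 Å, after the step 0.98 Å. The angle C4-H4-O5 is 166° at the transition state.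

A: What about the bonds that stay on the metal?

B: Before the step Rh2-N3 is 2.08 Å, at the saddle point 2.05 Å, after the step 2.05 Å. Rh2-O1 is 2.03 Å before the step, 2.07 Å at the saddle and 2.14 Å after the step. At the saddle point the angle N3-Rh2-C4 is 77°, after the step 79°. The angle O1-Rh2-C4 is 101° in the transition structure.

A: What charge does the system carry?

B: The whole is a singly charged cation, treated without a counterion.

A: Which level stands behind the energies?

B: OrbMol v2 approximates ωB97M-V/def2-TZVPD; a small network trained at that level on like steps corrected its electronic energies. Zero-point energy is left out of the electronic energies, and a hydrogen moves in this step.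

A: Where does the energy count begin?

B: The start is the form with one arm of the carboxylate free, and the cost of reaching it from the chelate is not counted. Barriers start from the first minimum, as gas-phase electronic energy.

A: How tall is the climb from there?

B: This step carries a barrier of 6.8 kcal/mol. One initial conformer underlies the barrier.

A: And where does it finish?

B: The step ends 12.5 kcal/mol below its start. The same profile gives 19.3 kcal/mol for the reverse step.

A: What of the rest of the cycle?

B: Just this step of the cycle was calculated.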